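Put this step on the board with me: `CS/[CH:8]=[CH:2]/[C:7](C)=[CH2:1].C[C:3]#[C:6]C#N>>CS[C@H:8]1[CH:2]=[C:7](C)[CH2:1][C:3](C)=[C:6]1C#N`. What would somebody think who sees only these structures? The forecaster reasoned that the methylthio group on C8 and the methyl on C7 would make that chain electron-rich, and that the cyano group on C6 would make the alkyne electron-poor.

The step drawn here, read from left to right, is a Diels-Alder reaction with an alkyne as the dienophile. Partner A is `[CH2:1]=[C:7](C)/[CH:2]=[CH:8]/SC`, which bears C1, C2, C7 and C8, and partner B is `C[C:3]#[C:6]C#N`, which bears C3 and C6.

Now read the drawing with me. C1 and C8 are the two ends of the chain in partner A, and C3 and C6 are the two alkyne carbons of partner B. C3 carries a methyl and C6 carries the cyano group. The bonds C1-C3 and C8-C6 form, and a six-membered ring closes. Inside partner A, C1-C7 and C2-C8 drop to single bonds while C7-C2 rises to a double bond. In partner B, the triple bond C3-C6 becomes a double bond. The sulfur-bearing carbon and the cyano-bearing carbon end up as neighbours in the ring.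

Which of the two new bonds should lead? The forecaster reasoned that the largest occupied orbital coefficient of partner A would sit on its far end, C1. It reasoned that the largest empty coefficient of partner B would sit on C3, the carbon beta to the cyano group. C1-C3 should then be the leading bond, and it should be clearly the shorter one at the saddle point. The forecaster expected C8-C6 to lag and to stay long. And the height of the barrier? The forecaster reasoned that the methyl on C3 would blunt the alkyne somewhat, and that the sulfur group would more than make up for this. The forecaster concluded with a figure for the barrier, a figure for each of the two lengths, and a transition state placed centrally along the path.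

Now open the calculation, and begin with the geometry. The optimised saddle point has a C1-C3 distance of 2.02 Å at the transition state. The forecast of 2.15 Å for C1-C3 turned out 0.13 Å too long, which counts as a hit. Turn to the other new bond, and you find a C8-C6 distance of 2.76 Å. The forecast of 2.45 Å for C8-C6 turned out 0.31 Å too short. For scale, the product has a C1-C3 distance of 1.50 Å at the product end of the path and a C8-C6 distance of 1.51 Å.

Now turn to bond orders: bond orders are Wiberg bond orders in the IAO basis and charges are IAO charges, at B3LYP-D3(BJ)/def2-SVP. The bond order of C8-C6 at the transition state, 0.13, is smaller than that of C1-C3, 0.45. Inside partner A you see a C7-C2 bond order of 1.32 at the transition state, a C1-C7 bond order of 1.41 and a C2-C8 bond order of 1.52. Partner B shows a C3-C6 bond order of 2.24. Put the new bonds on a scale from start to finish: C1-C3 stands at 44% of its change in bond order, and C8-C6 stands at 13% of its change in bond order. The two forming bonds have made 28% of their change in bond order on average. The blind forecast that the transition state would be central does not hold: this is an early transition state.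

What about the course of the path? The path has a single stage, and along the path C1-C3 changes before C8-C6. What moves at the saddle point? The computed structure has a single imaginary frequency of 434i cm-1. C1-C3 makes up 93% of the stretching of the two forming bonds in the imaginary mode, and C8-C6 makes up 7% of the stretching of the two forming bonds in the imaginary mode.

Where does the charge go? Partner A has given up 0.22 e of charge at the transition state, and partner B has taken up 0.22 e of charge at the transition state.

Energies come next, and energies are given in electronic energy at ωB97M-V/def2-TZVP//B3LYP-D3(BJ)/def2-SVP in the gas phase and a barrier is counted from the separated molecules, unless something else is named. Which orbital pair faces the narrower gap? The gap from the HOMO of partner B to the LUMO of partner A at B3LYP-D3(BJ)/def2-SVP, 7.3 eV, is larger than the gap from the HOMO of partner A to the LUMO of partner B at B3LYP-D3(BJ)/def2-SVP, 4.3 eV. And the step as a whole? It comes with a -64.9 kcal/mol reaction energy at ωB97M-V/def2-TZVP//B3LYP-D3(BJ)/def2-SVP in the gas phase, in electronic energy, between the separate, relaxed molecules of the two sides.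

How high is the climb, then? The calculation gives a barrier of 20.8 kcal/mol at ωB97M-V/def2-TZVP//B3LYP-D3(BJ)/def2-SVP in the gas phase, in electronic energy, above the separated molecules. The blind forecast of 19.5 kcal/mol for the barrier in electronic energy above the separated molecules at ωB97M-V/def2-TZVP//B3LYP-D3(BJ)/def2-SVP in the gas phase turned out 1.3 kcal/mol too low, which counts as a hit.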